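On the starting material, `[H]/N=[CH:4]/[CH:5]=[C:9](/N)O`, C9 carries an amino group and a hydroxyl group, C5 carries one hydrogen, and C4 carries H4 and the imine nitrogen with its own hydrogen. The product is `N=[C:4]=[CH:5][CH:9](N)O`. Set the two drawings side by side and H4 has moved from C4 to C9, two carbons that are both bonded to C5. The C9-H4 bond forms and the C4-H4 bond breaks in the same step. C5-C4 rises to a double bond, and C9-C5 drops to a single bond. At the saddle point the reacting atoms C4, C5, C9 and H4 form a ring of four atoms.

A synthetic chemist wants to know what a computed barrier is worth before leaning on it. How high is the barrier for this hydrogen shift? How far does that number differ from level to level, and what does the reaction energy do?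

The saddle point and the minima on both sides were optimised at B3LYP-D3(BJ)/def2-SVP in gas phase, and every other level here is a single point on those structures. Unless something else is named, an energy here is an electronic energy at B3LYP-D3(BJ)/def2-SVP in the gas phase, and a barrier is counted from the minimum at the reactant end of the path. For this hydrogen shift, the optimised structures give a barrier in electronic energy above the minimum at the reactant end of the path at B3LYP-D3(BJ)/def2-SVP in the gas phase that comes to 69.1 kcal/mol. The two ends of the path stand apart by a reaction energy of 23.6 kcal/mol in electronic energy between the minima at the two ends of the path at B3LYP-D3(BJ)/def2-SVP in the gas phase.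

Now the single points. On those same structures, the calculation puts the hydrogen shift at a barrier in electronic energy above the minimum at the reactant end of the path at M06-2X/def2-TZVP//B3LYP-D3(BJ)/def2-SVP in the gas phase that comes to 72.6 kcal/mol. Going from B3LYP-D3(BJ)/def2-SVP to M06-2X/def2-TZVP//B3LYP-D3(BJ)/def2-SVP, in electronic energy in the gas phase, raises the barrier, counted from the minimum at the reactant end of the path, by 3.5 kcal/mol. The two ends of the path now stand apart by a reaction energy of 18.8 kcal/mol in electronic energy between the minima at the two ends of the path at M06-2X/def2-TZVP//B3LYP-D3(BJ)/def2-SVP in the gas phase.

A further level remains to look at. On the same structures, the hydrogen shift comes out as a barrier in electronic energy above the minimum at the reactant end of the path at ωB97M-V/def2-TZVP//B3LYP-D3(BJ)/def2-SVP in the gas phase that comes to 71.6 kcal/mol. Going from B3LYP-D3(BJ)/def2-SVP to ωB97M-V/def2-TZVP//B3LYP-D3(BJ)/def2-SVP, in electronic energy in the gas phase, raises the barrier, counted from the minimum at the reactant end of the path, by 2.5 kcal/mol. For the two ends of the path, this single point yields a reaction energy of 18.9 kcal/mol in electronic energy between the minima at the two ends of the path at ωB97M-V/def2-TZVP//B3LYP-D3(BJ)/def2-SVP in the gas phase.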